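Student: When somebody quotes "the barrier" for this rearrangement, which number do they mean?

Tutor: Look at the drawing before any number. The molecule is `O=[N+]([O-])[C:1](=[CH2:6])[CH2:2][CH2:7][C:4]([N+](=O)[O-])=[CH2:5]`, a chain of six carbons with a methylene end at each terminus. C1 and C4 each bear a nitro group. C1 is doubly bonded to C6, C4 is doubly bonded to C5, and the two saturated carbons C2 and C7 sit between them. In the step, C6-C5 forms and C2-C7 breaks. C1-C2 rises to a double bond and C7-C4 rises to a double bond, while C6-C1 drops to a single bond and C4-C5 drops to a single bond. The reacting atoms form a ring of six atoms at the saddle point, in a chair shape. The nitro groups stay on C1 and C4, and the product `O=[N+]([O-])[C:1]([CH2:6][CH2:5][C:4]([N+](=O)[O-])=[CH2:7])=[CH2:2]` is the same compound with the methylene carbons exchanged.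

From that identity the forecaster concluded that the two sides should lie at the same energy. For the climb, the forecaster reasoned that C1 and C4 would carry the developing radical character at the saddle point. It reasoned that a nitro group on each of these carbons should stabilise that character, and that the two groups would act cooperatively. The forecaster expected a climb clearly below that of the unsubstituted parent.

Now a convention is needed: barriers are counted from the reactant at its lowest located minimum; unless something else is named they are given in electronic energy, in the gas phase, at ωB97M-V/def2-TZVP//B3LYP-D3(BJ)/def2-SVP. On the balance between the two sides, the blind forecast of 0.0 kcal/mol for the reaction energy in electronic energy between the separate, relaxed molecules of the two sides at ωB97M-V/def2-TZVP//B3LYP-D3(BJ)/def2-SVP in the gas phase came out exactly right, which counts as a hit. For the climb itself the calculation finds a 30.0 kcal/mol barrier in electronic energy above the reactant at its lowest located minimum at ωB97M-V/def2-TZVP//B3LYP-D3(BJ)/def2-SVP in the gas phase. The blind forecast of 22.0 kcal/mol for the barrier in electronic energy above the reactant at its lowest located minimum at ωB97M-V/def2-TZVP//B3LYP-D3(BJ)/def2-SVP in the gas phase came out 8.0 kcal/mol too low.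

That is one number for this saddle point, and others stand beside it. Walk through the kinds of energy in turn. With vibrations at rest included, going from electronic energy to electronic energy with zero-point energy at B3LYP-D3(BJ)/def2-SVP in the gas phase moves the barrier, counted from the reactant at its lowest located minimum, by 0.0 kcal/mol, which counts as about the same. One rung on, going from electronic energy to enthalpy at B3LYP-D3(BJ)/def2-SVP in the gas phase moves the barrier, counted from the reactant at its lowest located minimum, by 0.8 kcal/mol, which counts as about the same. With entropy included, going from electronic energy to free energy (harmonic, 1 atm) at B3LYP-D3(BJ)/def2-SVP in the gas phase raises the barrier, counted from the reactant at its lowest located minimum, by 1.8 kcal/mol. The harmonic entropy can be replaced by the treatment after Grimme: each vibration's entropy is placed between that of a harmonic oscillator and that of a free rotor, closer to the rotor the softer the vibration, while zero-point energy and enthalpy stay harmonic. Treated that way, the saddle point has a 31.0 kcal/mol barrier in free energy (low modes after Grimme, 1 atm) above the reactant at its lowest located minimum at ωB97M-V/def2-TZVP//B3LYP-D3(BJ)/def2-SVP in the gas phase. In the other standard state the same treatment yields a 31.0 kcal/mol barrier in free energy (low modes after Grimme, 1 M) above the reactant at its lowest located minimum at ωB97M-V/def2-TZVP//B3LYP-D3(BJ)/def2-SVP in the gas phase.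

There remains the starting point of the count. Followed back from the saddle point, the path ends in a minimum of its own, and from there the computed climb is a 30.1 kcal/mol barrier in electronic energy above the minimum at the reactant end of the path at ωB97M-V/def2-TZVP//B3LYP-D3(BJ)/def2-SVP in the gas phase.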